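As drawn, the reaction `COC[N:4]=[N+:9]=[N-:7].C[C:1]#[C:3]Br>>COC[n:4]1[n:9][n:7][c:1](C)[c:3]1Br` places a methoxymethyl group on N4 of the azide, a methyl group on C1 of the alkyne and a bromine atom on C3 of the alkyne. As drawn, from left to right, this step is a 1,3-dipolar cycloaddition of an azide to an alkyne.

The azide is a chain of three nitrogen atoms. N4 is the end that carries the substituent, N9 is the middle atom with the formal positive charge, and N7 is the bare terminal atom with the formal negative charge. N4 is joined to a methylene carbon, and that carbon bears the oxygen of the methyl ether, so the oxygen stands two bonds from N4. The alkyne has a substituent at each end of its triple bond and carries no hydrogen on either of the carbons C1 and C3.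

Two bonds form. N4-C3 joins the substituted end of the azide to the carbon that bears bromine, and N7-C1 joins the bare end of the azide to the carbon that bears the methyl group. No bond is marked as breaking, and every atom of both molecules is present in the product. Three bonds between reacting atoms change in character: N4-N9 and N9-N7, the two double bonds drawn in the azide, and C3-C1, the triple bond drawn in the alkyne. None of the bonds within the methoxymethyl group, and neither the bond to the methyl group nor the bond to bromine, is among those that change.

What is new in the product is a neutral ring of five atoms, closed by N4-C3 and N7-C1, in which N4 bears the methoxymethyl group, C3 the bromine and C1 the methyl group, while N9 and N7 are ring atoms free of substituents and formal charge.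

Both barriers are electronic energies in the gas phase, counted from the separated molecules, on geometries from B3LYP-D3(BJ)/def2-SVP. Between B3LYP/def2-SVP and B3LYP-D3(BJ)/def2-SVP this step's barrier moves by -7.7 kcal/mol: from 22.0 kcal/mol to 14.3 kcal/mol. That move has a median of -6.6 kcal/mol in its class (131 steps computed alike) and runs from -8.0 kcal/mol to -5.2 kcal/mol in eight of ten: this step lies inside that span. The barrier at B3LYP/def2-SVP with the class's median added came within 1.4 kcal/mol of the barrier at B3LYP-D3(BJ)/def2-SVP in eight of ten or more of these steps: allow for as much on a next step of the class. For this step too the sum came within the allowance: 15.4 kcal/mol, 1.1 kcal/mol from its barrier at B3LYP-D3(BJ)/def2-SVP; with nothing added the two barriers lie 7.7 kcal/mol apart; this step is one of the 131 steps counted.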